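Can you walk me through these two reactions, from what each labelled atom is to how the pair compares?

Start from the drawing `C=C(O)[NH:9][CH:3]=[C:1]=N>>[H]/N=[CH:1]/[CH:3]=[N:9]/C(=C)O`, which is the first reaction, and read its named atoms one by one. N9 is a nitrogen with three neighbours in the reactant: H9, C3, and a carbon that bears a hydroxyl group and has a double bond to a terminal methylene. H9 is the hydrogen on that nitrogen. C3 is a carbon with one hydrogen of its own, a single bond to N9 and a double bond to C1. C1 is the middle carbon of a cumulated chain: it has a double bond to C3 on one side and a double bond to a terminal nitrogen on the other, and it carries no hydrogen at the start. That terminal nitrogen bears a hydrogen of its own, which has no label.

Now go to the right of the arrow. The former H9 stands on C1 there. C1-H9 forms and N9-H9 breaks. C3-N9 rises to a double bond, and C3-C1 drops to a single bond. C1 keeps its double bond to the terminal nitrogen, and the carbon with the hydroxyl group keeps its double bond to the methylene. Read the product along the chain: the terminal nitrogen, then C1 with the former H9 on it, then C3, then N9, then the carbon with the hydroxyl group. The cumulated chain of the start is gone, and in its place stand two separate carbon-nitrogen double bonds, joined through C3-C1. H9 goes from N9 to C1, two atoms that are both bonded to C3. At the transition state in the calculation, the reacting atoms form a ring of four atoms.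

Next comes the drawing `O[CH2:7][C:11]#[N:8]>>O[CH2:7][N+:8]#[C-:11]`, which is the second reaction. It has three named atoms. C7 is a methylene carbon that bears a hydroxyl group. C11 is the carbon of the cyano group, and N8 is the nitrogen of that group, standing at the end of the chain in the reactant. On the right of the arrow, C7 is bonded to N8, and C11 stands at the end of the chain. C7-N8 forms and C7-C11 breaks. The triple bond stays drawn between the same two atoms, and the cyano group has turned end for end on C7. New at the end are two formal charges, a plus on N8 and a minus on C11, and the group is now an isocyano group.

Now read the two drawings against each other. The molecules are open chains in both reactions. Each bears a hydroxyl group that takes no part in the bonds that change, and each has a multiple bond between carbon and nitrogen at the end of its chain. They also part ways in plain sight. The first molecule has seven heavy atoms and the second has four. The atom that changes its partner in the first reaction is H9. In the second reaction it is C7, which carries its hydroxyl group along. The drawings of the first reaction show no formal charge on either side, while the product of the second reaction shows two. Hydrogens in the first molecule sit on the terminal methylene, the hydroxyl oxygen, N9, C3 and the terminal nitrogen. In the second molecule they sit on the hydroxyl oxygen and on C7. Side by side, in the first reaction a hydrogen is among the atoms whose bonds form or break, in the second reaction none is; both start from one molecule and end as one; the two are paired because their electronic barriers lie within 5.0 kcal/mol, their heavy atoms within three, they share no molecule and are not of one class.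

The level is ωB97M-V/def2-TZVP on geometries from B3LYP-D3(BJ)/def2-SVP in the gas phase throughout; each barrier is counted from the minimum at the reactant end of the path. Temperature 298.15 K; zero-point and thermal terms from a frequency calculation at B3LYP-D3(BJ)/def2-SVP.

From electronic energy to free energy, the first reaction's barrier in kcal/mol reads 53.5 (electronic energy), 50.3 (zero-point energy added), 49.9 (enthalpy), 51.2 (free energy, harmonic, 1 atm), 50.7 (free energy, low modes after Grimme, 1 M). For the second reaction, in kcal/mol: 51.5 in electronic energy, 49.9 with zero-point energy, 49.9 as an enthalpy, 49.9 as a free energy (harmonic, 1 atm), 49.9 as a free energy (low modes after Grimme, 1 M).

A move of the standard state from 1 atm to 1 M changes neither free-energy barrier: one species goes in and one saddle point comes out in each reaction. The low modes' treatment after Grimme moves the first reaction's barrier by -0.5 and the second's by 0.0 kcal/mol in the last step, apart from the standard state.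

In electronic energy the first reaction's barrier is the higher by 2.0 kcal/mol; in free energy (low modes after Grimme, 1 M) the two lie within 1.0 kcal/mol of each other: the gap has closed to within that mark. Zero-point energy changes the first reaction's barrier less the second's by -1.6, the step to enthalpy by -0.4, the step to free energy by +1.3 and the last step by -0.5 kcal/mol: -1.2 kcal/mol in all, from +2.0 kcal/mol in electronic energy to +0.8 kcal/mol in free energy (low modes after Grimme, 1 M); a plus raises the first reaction's barrier against the second's. No other step moves the gap as far as zero-point energy does; that step leads in 74 of every 100 pairs of this kind (a hydrogen at the changing bonds in one reaction alone; both from one molecule to one) chosen as this one is, computed alike, in which one step leads at all; the parts of zero-point energy and of the step to free energy have opposite signs. With zero-point energy the first reaction's barrier changes by -3.2 and the second reaction's by -1.6 kcal/mol: the lower step is the first reaction's.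

Within its reaction as drawn, N9-H9 sits on the nitrogen that joins C3 to the carbon bearing the hydroxyl group. The drawings show six bonds to hydrogen at the start of the first reaction and three at the start of the second. The first reaction has six modes above 2,500 cm-1 in the reactant and five at the saddle point; the second has three and three; in both the first count equals the number of bonds to hydrogen atoms; the first reaction has one such mode fewer at its saddle point and one bond to hydrogen that breaks, N9-H9; the second reaction has none fewer and none that breaks. Of the two zero-point steps the modes above 2,500 cm-1 give -5.4 in the first reaction and +0.3 kcal/mol in the second, the lower in the first reaction; all other modes together give +2.2 in the first and -1.9 kcal/mol in the second. In this pair, as in 79 of 100 of its kind, the lower zero-point step is that of the reaction with a hydrogen among the atoms whose bonds form or break; here every pair of the kind is counted, whichever step leads, and only the two zero-point steps are compared. The modes above 2,500 cm-1 are the stretches of the bonds to hydrogen; in the first reaction the hydrogen whose bond breaks has no such stretch at the saddle point, and that stretch's zero-point energy comes off the barrier; the modes above 2,500 cm-1 put 5.7 kcal/mol between the two zero-point steps, and all other modes together close 4.1 kcal/mol of that gap again.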